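Which bonds change in the step `C/[CH:5]=[CH:4]/[CH:8]=[CH2:6].C[C:3]([N+](=O)[O-])=[CH2:2]>>C[C@H:5]1[CH:4]=[CH:8][CH2:6][CH2:2][C@@:3]1(C)[N+](=O)[O-]`, and how high is its barrier?

As drawn, a methyl group sits on C5, and C5 is one end of the four-carbon chain of the diene `C/[CH:5]=[CH:4]/[CH:8]=[CH2:6]`. The other end of that chain, C6, is a methylene end with two hydrogens and no substituent. Between these ends stand C4 and C8, each bearing one hydrogen. The chain has double bonds between C5 and C4 and between C8 and C6, with a single bond between C4 and C8. The alkene `C[C:3]([N+](=O)[O-])=[CH2:2]` has its double bond between C2 and C3. Here C2 is a methylene end, while C3 bears a methyl group and a nitro group, whose nitrogen carries a formal positive charge and one of whose oxygens carries a formal negative charge.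

As drawn, from left to right, this step is a Diels-Alder reaction.

Two new bonds form in this step. C6-C2 forms between the two methylene ends, and C5-C3 forms between the two carbons that each carry a methyl group. C4-C5 drops to a single bond, as do C6-C8 and C2-C3, and C8-C4 rises to a double bond. At the saddle point the reacting atoms form a ring of six atoms, and the transition state is endo.

New in the product `C[C@H:5]1[CH:4]=[CH:8][CH2:6][CH2:2][C@@:3]1(C)[N+](=O)[O-]` is a six-membered carbon ring. In it, C3 now bears its methyl and nitro groups along with ring bonds to C2 and C5, and C5 bears its methyl group and one hydrogen. Both C3 and C5 are stereocentres as drawn.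

On geometries from B3LYP-D3(BJ)/def2-SVP throughout: electronic energies in the gas phase, with barriers from the separated molecules. The barrier of this step: 18.1 kcal/mol at B3LYP/def2-SVP; 7.4 kcal/mol at B3LYP-D3(BJ)/def2-SVP; the move, -10.7 kcal/mol. That move has a median of -10.5 kcal/mol in its class (3,831 steps computed alike) and runs from -12.3 kcal/mol to -9.0 kcal/mol in eight of ten: this step lies inside that span. For a next step of this class computed alike: add the class's median to the barrier at B3LYP/def2-SVP and allow for 1.8 kcal/mol: so near the sum came to the barrier at B3LYP-D3(BJ)/def2-SVP in eight of ten or more of these steps. This step's own sum, 7.6 kcal/mol, misses its barrier at B3LYP-D3(BJ)/def2-SVP by 0.2 kcal/mol: within the allowance. On the same geometries the more reliable ωB97M-V/def2-TZVP gives this step a barrier of 15.8 kcal/mol.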